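Can you walk me through these two reactions, atom by atom, starting from the drawings?

Gladly: take them as drawn, `[H]/N=[CH:11]\[N:4](C)[CH:1]=[C:5](O)O>>[H]/N=[CH:11]\[C@H:1]1[C:5](O)(O)[N:4]1C` as the first reaction and `C[C:2](CN[N:8]=[CH2:9])=[CH2:13]>>[H]/[C-:9]=[N+:8]1\NC[C:2]1(C)[CH3:13]` as the second reaction. Each drawing has one molecule on the left of the arrow and one on the right, and the heavy atoms at the changing bonds carry numbers.

Start with what goes into the first reaction. The centre of its molecule is N4, a nitrogen with three neighbours: a methyl group, the carbon C11 and the carbon C1. C11 carries one hydrogen and is double-bonded to a nitrogen that carries one hydrogen of its own, and that pair of atoms is an imine group. C1 also carries one hydrogen and is double-bonded to C5, and C5 bears two hydroxyl groups. Read along the chain, the molecule is an imine group and a carbon-carbon double bond joined through N4.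

Now the changes. N4-C11 breaks and C1-C11 forms: the imine group leaves the nitrogen and ends up on C1. N4-C5 forms, and C5-C1 drops to a single bond. N4 keeps its methyl group and still has three neighbours, now the methyl carbon, C1 and C5. C1, C5 and N4 now make up a ring of three atoms, two carbons and one nitrogen. That ring is what stands at the end and was missing at the start, with both hydroxyl groups on C5 and the imine group attached to C1. All four changing bonds run between heavy atoms, and every hydrogen stays on the atom that carried it. At the transition state of the first reaction the reacting atoms form a ring of four atoms, and these are C1, C5, N4 and C11.

The level is ωB97M-V/def2-TZVP on geometries from B3LYP-D3(BJ)/def2-SVP in the gas phase throughout; each barrier is counted from the minimum at the reactant end of the path. Zero-point and thermal terms come from a frequency calculation at B3LYP-D3(BJ)/def2-SVP, at 298.15 K. For the first reaction, in kcal/mol: 78.8 in electronic energy, 76.3 with zero-point energy, 76.0 as an enthalpy, 77.3 as a free energy (harmonic, 1 atm), 77.1 as a free energy (low modes after Grimme, 1 M).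

Turn now to the molecule of the second reaction, a branched chain of carbons and nitrogens. At one tip stands C13, a methylene carbon double-bonded to C2. C2 bears a methyl group and a methylene group, and that methylene group leads on to a nitrogen with one hydrogen. That nitrogen is bonded to N8, and N8 is double-bonded to C9, the methylene carbon at the other tip of the chain. H9 is one of the two hydrogens on C9.

Here a hydrogen travels: C9-H9 breaks and C13-H9 forms, and H9 ends up at the opposite tip. C2-N8 forms, and C2-C13 drops to a single bond. With three hydrogens on it, C13 is now a methyl group, and C2 carries two methyl groups. The new bond from C2 to N8 closes a ring of four atoms: C2, N8, the nitrogen with its hydrogen and the methylene carbon. C9 keeps one hydrogen and stays double-bonded to N8. The drawing now gives C9 a formal negative charge and N8 a formal positive charge, and the molecule as a whole stays neutral. New in the product are the ring, the second methyl group on C2 and the pair of formal charges.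

For the second reaction, in kcal/mol: 79.6 in electronic energy, 75.7 with zero-point energy, 75.1 as an enthalpy, 76.9 as a free energy (harmonic, 1 atm), 76.6 as a free energy (low modes after Grimme, 1 M).

Look back at the two arrows: each has one molecule on its left. A move of the standard state from 1 atm to 1 M changes neither free-energy barrier: one species goes in and one saddle point comes out in each reaction. Apart from the standard state, the last step moves the first reaction's barrier by about -0.3 and the second's by about -0.3 kcal/mol: the low modes' treatment after Grimme.

Now lay the drawings next to each other and read what they share. Each starts from an open chain with a carbon-carbon double bond in it, and each ends with a ring. Each has two bonds that form, one that breaks and one that drops to a single bond. In both, the ring closes by a new bond from a nitrogen to a carbon of the former double bond.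

The drawings part on other points. The first reaction holds four carbons, two nitrogens and two oxygens, and the second reaction holds five carbons and two nitrogens. The ring of the first product has three atoms, and the ring of the second product has four. The first product carries no formal charge, and the second product carries two. In the first reaction C1 and C5 both end up in the ring. In the second reaction C2 is in the ring, and C13 sits outside it. What shifts is also of another sort: in the first reaction it is the imine carbon C11, which moves from N4 to C1. In the second reaction it is H9, which moves from C9 to C13.

Across the two drawings, one or more of the bonds that form or break in the second reaction end at a hydrogen atom, in the first reaction none does; both start from one molecule and end as one; the two are paired because their electronic barriers lie within 5.0 kcal/mol, their heavy atoms within three, they share no molecule and are not of one class.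

The two barriers lie within 1.0 kcal/mol of each other at both ends of the series, in electronic energy and in free energy (low modes after Grimme, 1 M). Zero-point energy gives +1.4, the step to enthalpy +0.3, the step to free energy -0.5 and the last step +0.1 kcal/mol to the first reaction's barrier less the second's: in sum +1.3 kcal/mol, from -0.8 kcal/mol in electronic energy to +0.5 kcal/mol in free energy (low modes after Grimme, 1 M); a plus raises the first reaction's barrier against the second's. The largest of the four parts is that of zero-point energy; that step leads in 74 of every 100 pairs of this kind (a hydrogen at the changing bonds in one reaction alone; both from one molecule to one) drawn as this one is, computed alike, in which one step leads at all. Adding zero-point energy moves the second reaction's barrier by -3.9 and the first reaction's by -2.5 kcal/mol: the second reaction's step is the lower by 1.4 kcal/mol.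

C9-H9, the bond that breaks in the second reaction, sits on the terminal carbon of the chain, C9, which is double-bonded to N8. In the calculation, the first reaction has eight modes above 2,500 cm-1 in the reactant and eight at the saddle point; the second has ten and nine; in both the first count equals the number of bonds to hydrogen atoms; C9-H9, the one bond to hydrogen that breaks in the second reaction, stands beside one such mode that is missing at its saddle point; the first reaction has no bond to hydrogen that breaks and keeps every such mode. With the stretches of bonds to hydrogen set apart from everything else, the modes above 2,500 cm-1 move the first reaction's barrier by +0.3 and the second's by -4.7 kcal/mol: the second reaction's part is the lower by 5.0 kcal/mol; all other modes together move the first's by -2.8 and the second's by +0.8 kcal/mol. For the pair drawn at the start, as in 79 of 100 pairs of this kind, the reaction with a hydrogen among the atoms whose bonds form or break has the lower zero-point step; this share is counted over all pairs of the kind, and asks only which zero-point step is the lower. Stretches of bonds to hydrogen make up the modes above 2,500 cm-1; the second reaction's saddle point has one such stretch fewer than the reactant, that of the bond to hydrogen that breaks, and that stretch's zero-point energy comes off the barrier; all other modes together take back 3.6 kcal/mol of the 5.0 kcal/mol that the modes above 2,500 cm-1 put between the two zero-point steps.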